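Which bonds have to be made and broken, and between which labelled atoms, can be read from the reaction as drawn: `C=C[C:2]#[N+:7][O-:1].COC[C:5](C(F)F)=[O:4]>>C=C[C:2]1=[N:7][O:1][C@@:5](COC)(C(F)F)[O:4]1`. The step drawn here, read from left to right, is a 1,3-dipolar cycloaddition of a nitrile oxide to a carbonyl group. Two bonds have to be made, C2-O4 and O1-C5. The remaining changes are changes of order: as drawn, C2-N7 drops to a double bond and O4-C5 drops to a single bond, while N7-O1 is drawn as a single bond on both sides of the arrow. No pair of bonded atoms is parted altogether.

The nitrile oxide is a short chain. A vinyl group stands on C2, C2 is triply bonded to N7, and N7 bears O1. N7 carries a formal positive charge and O1 a formal negative charge, and the molecule as a whole is neutral. The carbonyl partner is a ketone. Its carbonyl carbon, C5, carries two groups beyond O4: a methoxymethyl group and a difluoromethyl group. C5 bears no hydrogen atom. Each end of the nitrile oxide meets one end of the carbonyl group: C2 takes O4, and O1 takes C5.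

The product holds one new ring of five atoms, made up of C2, N7, O1, C5 and O4. The vinyl group now stands on a ring carbon, C2, which also bears N7 and O4. C5 has become a stereocentre, bearing O1, O4 and both of its groups, and the formal charges on N7 and O1 are gone.

Gas phase, electronic energies, barriers from the separated molecules; the geometries come from B3LYP-D3(BJ)/def2-SVP. 4.9 kcal/mol at B3LYP-D3(BJ)/def2-SVP, 7.5 kcal/mol at ωB97M-V/def2-TZVP: this step's barrier moves by +2.6 kcal/mol between the two. That move has a median of +2.0 kcal/mol in its class (42 steps computed alike) and runs from +1.5 kcal/mol to +2.7 kcal/mol in eight of ten: this step lies inside that span. What to allow for on a next step of this class computed alike: 0.7 kcal/mol around the barrier at B3LYP-D3(BJ)/def2-SVP with the class's median added, as in eight of ten or more of these steps. This step's own sum, 6.9 kcal/mol, misses its barrier at ωB97M-V/def2-TZVP by 0.6 kcal/mol: within the allowance; taken as it is, the barrier at B3LYP-D3(BJ)/def2-SVP misses that at ωB97M-V/def2-TZVP by 2.6 kcal/mol; this step is one of the 42 steps counted.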